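`CN(C)[C:2](=[S:4])[O:8][CH2:6]/[CH:9]=[CH:5]/C1CC1`

S4-C5 forms at the carbon with the cyclopropyl group and O8-C6 breaks at the methylene end, in the reaction as drawn: `CN(C)[C:2](=[S:4])[O:8][CH2:6]/[CH:9]=[CH:5]/C1CC1>>CN(C)[C:2]([S:4][C@@H:5](C1CC1)[CH:9]=[CH2:6])=[O:8]`. As drawn, from left to right, this step is a [3,3] rearrangement of an O-allylic thiono compound to the S-allylic thiolo compound, drawn as one step. The reactant has a thiocarbonyl carbon, C2, which bears a dimethylamino group and is joined to S4 by a double bond and to O8 by a single bond. O8 is attached to the methylene carbon C6, and C6 to C9, which stands in a trans double bond to C5. C5 bears one hydrogen and a cyclopropyl group. The three carbons C6, C9 and C5 make up the allyl unit, attached through O8 in the reactant and through S4 in the product. C2-O8 rises to a double bond, and S4-C2 drops to a single bond. C6-C9 rises to a double bond, and C9-C5 drops to a single bond. In the product, C5 is a stereocentre, drawn with one configuration, and carries S4, hydrogen, the cyclopropyl group and C9. Barriers are heights above the reactant at its lowest located minimum; the structures are the gas-phase ones throughout, and a solvent model is laid on them in single-point calculations; all barriers rest on electronic energies from B3LYP-D3(BJ)/def2-SVP. For this step a barrier of 24.7 kcal/mol in the gas phase stands beside one of 24.0 kcal/mol in a conductor-like polarizable continuum model of toluene; that makes a shift of -0.7 kcal/mol. Among the steps counted for the class, 367 in all, a median shift of -0.9 kcal/mol is found, and a span of -1.3 kcal/mol to -0.3 kcal/mol for eight of ten; this step belongs to those counted and lies within that span. Where a further step of this class comes in, the barrier in the conductor-like model of toluene is estimated as the one in the gas phase less 0.9 kcal/mol; the margin that goes with the estimate is 0.6 kcal/mol, the span's greatest distance from the median; no error of a continuum model is in that margin, only the spread of the shift; with 0.6 kcal/mol of margin on 0.9 kcal/mol, eight cases of ten share the sign of the shift, while its size runs from -1.3 kcal/mol to -0.3 kcal/mol. Carried out on this step, the rule gives 24.7 kcal/mol less 0.9 kcal/mol, that is 23.8 kcal/mol, beside 24.0 kcal/mol computed in the conductor-like model of toluene; the two lie 0.2 kcal/mol apart, inside the margin; without the 0.9 kcal/mol of the rule the gap is 0.7 kcal/mol.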